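What is actually on the page before any energy enters? Take the methyl member as drawn: `C[C:9]1=[CH:1][CH:8]=[CH:7]C1.CCC[CH:4]=[O:6]>>CCC[C@@H:4]1[C@:9]2(C)C[C@@H:7]([CH:8]=[CH:1]2)[O:6]1`. The five-membered ring carries the double bonds C9-C1 and C8-C7, and a methylene closes the ring between C7 and C9. The methyl group sits directly on C9, one of the two ring carbons that react; C7, the other one, bears a hydrogen besides its ring bonds. In the aldehyde `CCC[CH:4]=[O:6]`, a propyl chain and a hydrogen sit on C4, and O6 is double-bonded to C4. Two bonds form in each member, C9-C4 and C7-O6, and the reacting atoms make a ring of six atoms at the transition state. As drawn, C9-C1, C8-C7 and C4-O6 drop to single bonds, and C1-C8 rises to a double bond.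

What differs from member to member? The group on C9, as the other three dienes show: `COC(=O)[C:9]1=[CH:1][CH:8]=[CH:7]C1` with methoxycarbonyl, `CO[C:9]1=[CH:1][CH:8]=[CH:7]C1` with methoxy, `Cl[C:9]1=[CH:1][CH:8]=[CH:7]C1` with chloro. In each member the group stands on a reacting atom itself, the one that takes up the new bond to C4. The atom joined to C9 sorts them: a carbon in the methyl and methoxycarbonyl members, an oxygen in the methoxy member, a chlorine in the chloro member. The aldehyde stays the same throughout. How high is each climb, then, and what else changes along with it?

A height means nothing until its scale is fixed: unless the sentence names something else, read every energy as electronic energy at ωB97M-V/def2-TZVP on geometries from B3LYP-D3(BJ)/def2-SVP in the gas phase and every barrier as measured from the separated molecules. Each member's transition state is the exo one; the endo paths are not compared here. Begin with the pair that joins C9 to a carbon: the barrier in electronic energy above the separated molecules at ωB97M-V/def2-TZVP//B3LYP-D3(BJ)/def2-SVP in the gas phase for the methoxycarbonyl member, 22.3 kcal/mol, is lower than that for the methyl member, 23.5 kcal/mol. The pair with another atom on C9 comes next: the barrier in electronic energy above the separated molecules at ωB97M-V/def2-TZVP//B3LYP-D3(BJ)/def2-SVP in the gas phase for the methoxy member, 25.7 kcal/mol, is higher than that for the chloro member, 23.1 kcal/mol. Across the four, the calculation finds a range of 3.4 kcal/mol between the lowest and the highest value of the barrier in electronic energy above the separated molecules at ωB97M-V/def2-TZVP//B3LYP-D3(BJ)/def2-SVP in the gas phase in the series.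

A sceptic asks next for the energy of the overall change. Now the reaction energies: in rising order of the reaction energy in electronic energy between the separate, relaxed molecules of the two sides at ωB97M-V/def2-TZVP//B3LYP-D3(BJ)/def2-SVP in the gas phase: the chloro member, -11.6 kcal/mol; the methyl member, -10.4 kcal/mol; the methoxycarbonyl member, -8.0 kcal/mol, and the methoxy member, -7.5 kcal/mol, about the same. Does the reaction energy go along with the barrier here?

Among the four members, in two of the three pairs that differ in both, the lower barrier in electronic energy above the separated molecules at ωB97M-V/def2-TZVP//B3LYP-D3(BJ)/def2-SVP in the gas phase goes with the lower reaction energy between the separate, relaxed molecules of the two sides, in the other one with the higher: the two do not go one way together; in one further pair the barrier differs though the reaction energy does not.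

The next thing to know concerns the transition state itself, and its terms need fixing: by bond order is meant the Wiberg bond order in the IAO basis, by charge the IAO charge, at B3LYP-D3(BJ)/def2-SVP. Where on the path do these structures stand? The transition state is central in all four members. How far have the new bonds come? In the methoxycarbonyl member, C9-C4 has made 51% of its change in bond order at the transition state of the methoxycarbonyl member, and C7-O6 has made 46% of its change in bond order. In the methoxy member, C9-C4 has made 52% of its change in bond order at the transition state of the methoxy member, and C7-O6 has made 43% of its change in bond order.

What distance separates C9 from C4 at that point? The optimised structures show C9-C4 measuring 2.03 Å at the transition state of the methyl member and C9-C4 measuring 2.04 Å at the transition state of the methoxycarbonyl member. For the pair with another atom on C9, the geometry has C9-C4 measuring 2.00 Å at the transition state of the methoxy member and C9-C4 measuring 2.04 Å at the transition state of the chloro member.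

One quantity remains to be asked for, on the very atom that bears the group: what charge does it carry? Here is the charge for each member: in rising order of the charge on C9 at the transition state: the methoxycarbonyl member, -0.07 e; the chloro member, -0.03 e; the methyl member, 0.01 e; the methoxy member, 0.19 e. Does the charge on C9 go along with the barrier here?

Among the four members, in every pair that differs in both, the lower barrier in electronic energy above the separated molecules at ωB97M-V/def2-TZVP//B3LYP-D3(BJ)/def2-SVP in the gas phase goes with the more negative charge on C9 at the transition state.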